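`C/[N:4]=[N+:9](\C)[N-:1]C(=O)C(F)(F)F.CCOC(=O)[C:5]#[CH:3]`

To see which bonds between N1, N4, N9, C3 and C5 have to be made and broken, I start from the drawing: `C/[N:4]=[N+:9](\C)[N-:1]C(=O)C(F)(F)F.CCOC(=O)[C:5]#[CH:3]>>CCOC(=O)[C:5]1=[CH:3][N:1](C(=O)C(F)(F)F)[N:9](C)[N:4]1C`. As drawn, from left to right, this step is a 1,3-dipolar cycloaddition of an azimine to an alkyne.

Two bonds have to be made: N4-C5 and N1-C3. Both are absent on the left of the arrow, and both are ring bonds on the right. As drawn, no bond comes apart entirely. N4-N9, the double bond of the azimine `C/[N:4]=[N+:9](\C)[N-:1]C(=O)C(F)(F)F`, drops to a single bond. C5-C3, the triple bond of the alkyne `C#CC(=O)OCC`, ends as the double bond of the product. N9-N1 is drawn as a single bond on both sides of the arrow.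

Now for what sits on these atoms. The azimine is a chain of three nitrogens, N4, N9 and N1, with the positive formal charge on the middle atom, N9, and the negative formal charge on N1. Each of the three carries one substituent. N4 bears a methyl group, and N9 bears a methyl group as well. N1 bears a trifluoroacetyl group, whose carbonyl carbon is joined straight to N1 and whose other carbon carries the three fluorines.

The alkyne is ethyl propiolate, and its two ends differ. C3 is the terminal carbon and carries one hydrogen. C5 carries the ethyl ester group, joined through the carbonyl carbon of the ester. The drawing pairs the ends in one particular way: N4, the end with the methyl group, goes to C5, the carbon with the ester, and N1, the end with the trifluoroacetyl group, goes to C3, the carbon with the hydrogen.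

The product is `CCOC(=O)[C:5]1=[CH:3][N:1](C(=O)C(F)(F)F)[N:9](C)[N:4]1C`. Its ring has five atoms, N1, N9, N4, C5 and C3, and every group stays on the atom where it started. It is drawn with no formal charges, on N9 and N1 alike. The ring double bond has C5 at one end, with the ester, and C3 at the other, with the hydrogen.

A path was followed from the saddle point down to both ends; at that point the reacting atoms form a ring of five atoms. How far have N4-C5 and N1-C3 come there?

How far a bond has come means the share that it has made of its change in Wiberg bond order between the path's two ends; energies are electronic, at B3LYP-D3(BJ)/def2-SVP, in the gas phase, counted from the complex of the two partners. The barrier comes to 15.0 kcal/mol, the reaction energy to -50.2 kcal/mol. The saddle point in numbers: N4-C5 2.28 Å (bond order 0.27) and N1-C3 2.00 Å (bond order 0.39). 31%: so far, on the mean, the two forming bonds have come at the saddle point; over 158 steps of the class, computed alike, the median is 30%, and the middle eight tenths run from 28% to 32%: this step lies at the upper edge of that span. Halved at the median of their reaction energies, -51.5 kcal/mol, these steps show a median of 29% at the saddle points of the more downhill half and of 30% in the other half: in this class the two halves do not part clearly; this step is of the less downhill half. Beside two other classes computed alike, from the most downhill on, each with its median reaction energy and the median of how far the bonds have come at its saddle points: this step's own class, 158 steps: -51.5 kcal/mol, 30%; 54 steps of the kind a ring closure of an alpha-diazoimine to a 1,2,3-triazole: -22.4 kcal/mol, 20%; 143 steps of the kind a [2+2] cycloreversion of a beta-lactone to a ketene and a carbonyl compound: +25.4 kcal/mol, 62%.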